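First reaction: `[H]/N=C(\N)[C:8](=O)[CH2:14][CH2:5][CH3:9]>>[CH2:14]=[CH2:5].[H]/N=C(\N)[C:8](=O)[CH3:9]`. Second reaction: `C/[C:12](O[CH2:6][CH:10](O)[CH3:11])=[N:13]/O>>O[CH:10]=[CH2:11].C[C:12]1([NH:13]O)O[CH2:6]1`. Both are drawn with one molecule on the left of the arrow and two on the right.

Start with the first reaction. What goes in is `[H]/N=C(\N)[C:8](=O)[CH2:14][CH2:5][CH3:9]`: an open chain with a ketone in the middle of it. The carbonyl carbon is C8. On one side of it sits a carbon that bears an amino group and a doubly bonded imino nitrogen with one hydrogen; on the other side runs a propyl chain, with C14 attached to C8, then C5, then the terminal methyl carbon C9. The arrow leaves the amino and imino end alone: the same group stands in the product, and the carbonyl oxygen on C8 stays too. All the change sits in the propyl chain and its link to C8. Four bonds are involved. C14-C8 breaks, and the chain comes away from the carbonyl carbon. C5-C9 breaks, and the methyl carbon comes away from the chain. C9-C8 forms, and the methyl carbon now sits on the carbonyl carbon. C14-C5 rises to a double bond. C8, C14, C5 and C9 are the reacting atoms, and at the transition state they form a ring of four atoms. Out come `[CH2:14]=[CH2:5]`, ethene, built from C14 and C5, and `[H]/N=C(\N)[C:8]([CH3:9])=O`, the methyl ketone with C9 on C8 where the propyl chain was. Each of the four changing bonds runs between two carbon atoms. Counting bonds to hydrogen off the reactant gives ten: one on the imino nitrogen, two on the amino nitrogen, two each on C14 and C5, three on C9. All ten are still there in the two products, each hydrogen on its own atom.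

All barriers here stand at ωB97M-V/def2-TZVP on geometries from B3LYP-D3(BJ)/def2-SVP in the gas phase; each barrier is counted from the minimum at the reactant end of the path. A frequency calculation at B3LYP-D3(BJ)/def2-SVP gives the zero-point and thermal terms; the temperature is 298.15 K.

The first reaction's barrier in kcal/mol: electronic energy 94.8; with zero-point energy 91.9; enthalpy 91.6; free energy (harmonic, 1 atm) 93.3; free energy (low modes after Grimme, 1 M) 92.7.

The second drawing starts from a different sort of chain. What goes in is `C/[C:12](=[N:13]/O)O[CH2:6][CH:10]([CH3:11])O`. At its head stands C12, which bears a methyl group, a double bond to N13 and an ether oxygen; N13 in turn carries a hydroxyl group. The ether oxygen leads to the methylene carbon C6, C6 is attached to C10, and C10 bears a hydroxyl group, one hydrogen and the methyl carbon C11. One of the three hydrogens on C11 is named H11. Six bonds are involved here, and a hydrogen is among the atoms at their ends. C10-C6 breaks, and the part with the hydroxyl group comes away from the methylene carbon. C6-C12 forms, and C6 lands on the carbon at the other side of the ether oxygen, which closes a three-membered ring of C12, that oxygen and C6. C11-H11 breaks and N13-H11 forms: H11 goes from carbon to nitrogen. C10-C11 rises to a double bond. C12-N13 drops to a single bond. C6, C12, N13, H11, C11 and C10 are the reacting atoms, and at the transition state they form a ring of six atoms. Out come `[CH2:11]=[CH:10]O`, an alkene with the hydroxyl group still on C10, and `C[C:12]1([NH:13]O)[CH2:6]O1`, the three-membered ring, which bears at C12 the methyl group and a nitrogen; N13 now has the former H11 beside its hydroxyl group. Bonds to hydrogen in the reactant come to eleven: three on the methyl group at C12, one on the hydroxyl oxygen at N13, two on C6, one on C10, one on the hydroxyl oxygen at C10, three on C11. Ten of these stay where they are, and H11 changes its partner.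

For the second reaction, in kcal/mol: 95.0 in electronic energy, 90.1 with zero-point energy, 90.1 as an enthalpy, 90.3 as a free energy (harmonic, 1 atm), 90.2 as a free energy (low modes after Grimme, 1 M).

Laid next to each other, the two drawings share an outline. Each reactant is a neutral open chain, each gives up a two-carbon alkene, and in each a new double bond appears between two carbons that were singly bonded at the start. In each, too, a carbon of the chain ends on a carbon that it was not bonded to at the start. The differences are plain as well, and these are just some of them. The first reaction ends in two open-chain molecules; the second ends with a three-membered ring in one of its products. The ring of reacting atoms at the transition state has four members in the first reaction and six in the second. The first keeps its carbon-oxygen double bond and its nitrogen groups as they are, while the second gives up its carbon-nitrogen double bond. The heteroatoms differ too: two nitrogens and one oxygen in the first reactant, one nitrogen and three oxygens in the second. Each reaction begins from a single molecule on its side of the arrow.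

A move of the standard state from 1 atm to 1 M changes neither free-energy barrier: one species goes in and one saddle point comes out in each reaction. The low modes' treatment after Grimme moves the first reaction's barrier by -0.6 and the second's by -0.1 kcal/mol in the last step, apart from the standard state.

Reading across the two drawings, one or more of the bonds that form or break in the second reaction end at a hydrogen atom, in the first reaction none does; both start from one molecule and end as more than one; the two are paired because their electronic barriers lie within 5.0 kcal/mol, their heavy atoms within three, they share no molecule and are not of one class.

The two barriers, within 1.0 kcal/mol of each other in electronic energy, lie 2.5 kcal/mol apart in free energy (low modes after Grimme, 1 M), the first reaction's the higher. Zero-point energy gives +2.0, the step to enthalpy -0.3, the step to free energy +1.5 and the last step -0.5 kcal/mol to the first reaction's barrier less the second's: in sum +2.7 kcal/mol, from -0.2 kcal/mol in electronic energy to +2.5 kcal/mol in free energy (low modes after Grimme, 1 M); a plus raises the first reaction's barrier against the second's. No other step moves the gap as far as zero-point energy does; that step leads in 81 of every 100 pairs of this kind (a hydrogen at the changing bonds in one reaction alone; both from one molecule to more than one) drawn as this one is, computed alike, in which one step leads at all. Adding zero-point energy moves the second reaction's barrier by -4.9 and the first reaction's by -2.9 kcal/mol: the second reaction's step is the lower by 2.0 kcal/mol.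

C11-H11 breaks in the methyl group at the tip of the chain, next to C10, the carbon that bears the hydroxyl group. The first reaction has ten modes above 2,500 cm-1 in the reactant and ten at the saddle point; the second has eleven and ten; in both the first count equals the number of bonds to hydrogen atoms; the second reaction has one such mode fewer at its saddle point and one bond to hydrogen that breaks, C11-H11; the first reaction has none fewer and none that breaks. Stretches of bonds to hydrogen on one side, everything else on the other: of the two zero-point steps the modes above 2,500 cm-1 give +0.8 in the first reaction and -4.1 kcal/mol in the second, 4.9 kcal/mol apart, the lower in the second reaction; all other modes together give -3.7 in the first and -0.8 kcal/mol in the second. Our pair has a hydrogen at the changing bonds in the second reaction alone, and the zero-point step is the lower where a hydrogen is among the atoms whose bonds form or break, as in 82 of 100 pairs of this kind; here every pair of the kind is counted, whichever step leads, and only the two zero-point steps are compared.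

In the second reaction one stretch of a bond to hydrogen, a mode above 2,500 cm-1, is there in the reactant and not at the saddle point: that of the bond that breaks; its zero-point energy comes off the barrier; all other modes together take back 2.9 kcal/mol of the 4.9 kcal/mol that the modes above 2,500 cm-1 put between the two zero-point steps.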